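Notes to self on what "the barrier" means for this cycloaddition. Start from the drawings. The diene `[CH2:6]=[CH:5]/[CH:8]=[CH:7]/C1CC1` carries a cyclopropyl ring on C7, while its other end, C6, is a plain methylene. The partner `[CH2:4]=[C:1](Br)C=O` has both the bromine and the aldehyde group on C1, and C4 is again a plain methylene. C6-C4 forms and C7-C1 forms, so a six-membered ring closes, giving `O=C[C@@:1]1(Br)[CH2:4][CH2:6][CH:5]=[CH:8][C@H:7]1C1CC1`. In the drawings C6-C5, C8-C7 and C4-C1 each drop to a single bond, and C5-C8 rises to a double bond. The saddle point has the reacting atoms in a ring of six, endo, with the diene s-cis.

How high is the climb to that one saddle point, and from where is it counted? Convention for these notes: energies are given in electronic energy at ωB97M-V/def2-TZVP//B3LYP-D3(BJ)/def2-SVP in the gas phase, unless something else is named, and a barrier is counted from the separated molecules. With that zero, the calculation finds a barrier in electronic energy above the separated molecules at ωB97M-V/def2-TZVP//B3LYP-D3(BJ)/def2-SVP in the gas phase that comes to 13.3 kcal/mol.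

Next question: what changes if the two partners are allowed to meet and settle into a complex, and the count starts there? The same saddle point then has a barrier in electronic energy above the complex of the two partners at ωB97M-V/def2-TZVP//B3LYP-D3(BJ)/def2-SVP in the gas phase that comes to 16.1 kcal/mol. How far apart do the two zeros lie at the level of the geometries themselves? There, counted from the complex of the two partners the barrier in electronic energy at B3LYP-D3(BJ)/def2-SVP in the gas phase is 4.9 kcal/mol higher than counted from the separated molecules. The depth of the complex is no sharp number here: in a double-zeta basis close partners borrow each other's basis functions, and that lowers both the complex and the transition state by a few kcal/mol against the separated molecules.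

Now hold the zero at the separated molecules and change only the level. What does each one give on the same geometries? Side by side: keeping the structures of the saddle point and of the minima on both sides as B3LYP-D3(BJ)/def2-SVP gave them, the barrier in electronic energy above the separated molecules in the gas phase is 4.7 kcal/mol at B3LYP-D3(BJ)/def2-SVP, 15.5 kcal/mol at B3LYP/6-31G(d), 4.2 kcal/mol at B3LYP-D3(BJ)/6-31G(d), 6.3 kcal/mol at PBE0-D3(BJ)/def2-TZVP and 13.3 kcal/mol at ωB97M-V/def2-TZVP. The shifts are worth writing down one by one, always against the level of the geometries. First, set against B3LYP-D3(BJ)/def2-SVP, B3LYP/6-31G(d)//B3LYP-D3(BJ)/def2-SVP raises the barrier, counted from the separated molecules, by 10.8 kcal/mol, both in electronic energy in the gas phase. Then, set against B3LYP-D3(BJ)/def2-SVP, B3LYP-D3(BJ)/6-31G(d)//B3LYP-D3(BJ)/def2-SVP moves the barrier, counted from the separated molecules, by 0.5 kcal/mol, which counts as about the same, both in electronic energy in the gas phase. And finally, set against B3LYP-D3(BJ)/def2-SVP, PBE0-D3(BJ)/def2-TZVP//B3LYP-D3(BJ)/def2-SVP raises the barrier, counted from the separated molecules, by 1.6 kcal/mol, both in electronic energy in the gas phase.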